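The question is which bonds change in this step, how high its barrier stands, and what to allow for on a next step of its class. The groups on the reacting atoms can be read from the reaction as drawn, `CO/[CH:9]=[CH:7]/C.FC(F)(F)[C:8](=[O:3])[O:1][OH:2]>>CO[C@H:9]1[C@H:7](C)[O:2]1.FC(F)(F)[C:8]([OH:3])=[O:1]`. The step drawn here, read from left to right, is an epoxidation of an alkene by a peracid (the Prilezhaev reaction).

In the alkene `C/[CH:7]=[CH:9]/OC`, C9 and C7 are joined by a double bond, and each carries one hydrogen. C9 bears a methoxy group, whose oxygen is bonded directly to that carbon, and C7 bears a methyl group. In the peracid `[O:3]=[C:8]([O:1][OH:2])C(F)(F)F`, C8 carries the trifluoromethyl group, a double bond to O3 and a single bond to O1. O1 is bonded to O2, and O2 carries H2.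

Three bonds form and two break. O2 is the oxygen that passes to the alkene: C7-O2 and C9-O2 are new bonds, and O2-O1 breaks. Its hydrogen moves as well: O2-H2 breaks and H2-O3 forms, so H2 ends on the oxygen that was the carbonyl oxygen of the peracid. The other three bonds keep their atoms and change in order. C7-C9 drops to a single bond. C8-O3 drops to a single bond, and O1-C8 rises to a double bond, so the double bond at C8 passes from O3 to O1.

The product `CO[C@@H:9]1[O:2][C@H:7]1C` holds a three-membered ring of C7, C9 and O2, with the methoxy group and a hydrogen on C9 and the methyl group and a hydrogen on C7. The acid `[O:1]=[C:8]([OH:3])C(F)(F)F` keeps the trifluoromethyl group on C8, with O1 as its carbonyl oxygen and O3 as its hydroxyl oxygen.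

Gas phase, electronic energies, barriers from the complex of the two partners; the geometries come from B3LYP-D3(BJ)/def2-SVP. From the separated molecules this step's barrier at B3LYP-D3(BJ)/def2-SVP reads 1.2 kcal/mol; they first bind to a complex 8.4 kcal/mol below them, and from that complex the barriers here are counted. Keep basis-set superposition in mind: with a double-zeta basis, partners that sit close use each other's basis functions, so the complex and the saddle point both come out a few kcal/mol too low relative to the separated molecules. -1.4 kcal/mol: by so much this step's barrier moves from B3LYP-D3(BJ)/def2-SVP, 9.6 kcal/mol, to B3LYP-D3(BJ)/def2-TZVP, 8.2 kcal/mol. The 176 steps of its class computed alike show -1.3 kcal/mol in the median for that change, eight of ten between -2.6 kcal/mol and -0.6 kcal/mol: this step lies inside that span. In eight of ten or more of these steps the class's median, added to the barrier at B3LYP-D3(BJ)/def2-SVP, gave the barrier at B3LYP-D3(BJ)/def2-TZVP to within 1.3 kcal/mol: on a next step of the class computed alike allow for that much. On this step itself 9.6 kcal/mol with the median added gives 8.3 kcal/mol, 0.1 kcal/mol from the 8.2 kcal/mol at B3LYP-D3(BJ)/def2-TZVP: within that allowance; with nothing added the two barriers lie 1.4 kcal/mol apart; this step is one of the 176 steps counted.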